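The bonds to make in `COC(=O)C[C:3]#[N+:4][S-:1].CC(=O)[C:8]#[CH:7]>>COC(=O)C[c:3]1[n:4][s:1][cH:7][c:8]1C(C)=O` are C3-C8 and S1-C7. No bond has to break outright: nothing leaves, and every atom of both reactants ends up in the product. What gives way is bond order. C3-N4 is a triple bond in the sulfur-bearing reactant and C8-C7 is a triple bond in the alkyne, and both end as bonds inside a ring.

Take the sulfur-bearing partner group by group. `COC(=O)C[C:3]#[N+:4][S-:1]` has a chain of three atoms, C3, N4 and S1, with a formal plus charge on N4 and a formal minus charge on S1. C3 carries a methylene group, and that methylene links to the methyl ester group. The two ends of the chain, C3 and S1, are the atoms that take on new bonds, while N4 in the middle gains no new partner.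

The other partner, `[CH:7]#[C:8]C(C)=O`, is a terminal alkyne with an acetyl group on C8 and a hydrogen on C7. Its two ends differ, so the chain can meet it in two ways. As drawn, S1 goes to C7, the carbon with the hydrogen, and C3 goes to C8, the carbon with the acetyl group.

Walk round the product `COC(=O)C[c:3]1[n:4][s:1][cH:7][c:8]1C(C)=O` and the ring reads C3, N4, S1, C7, C8 and back to C3. The product is a five-membered ring with nitrogen and sulfur side by side, an isothiazole. The nitrogen-sulfur bond is there in the reactant and stays. The two carbonyl groups take no part in the bonds that change. All of this happens in the same step, through one saddle point.

No structure was relaxed in a solvent: each number there rests on single points at the gas-phase geometries and is set against the gas phase; energies are electronic, at B3LYP-D3(BJ)/def2-SVP, the barrier counted from the complex of the two partners; 0.5 kcal/mol or less counts as about the same. The calculation gives this step a barrier of 9.9 kcal/mol in the gas phase. Acetonitrile raises the barrier by 1.0 kcal/mol in the conductor-like model and raises it by 1.2 kcal/mol in SMD. Toluene raises the barrier by 0.5 kcal/mol in the conductor-like model and raises it by 0.8 kcal/mol in SMD: the first counts as about the same as in the gas phase. Between the two solvents in the conductor-like model the barrier differs by 0.5 kcal/mol, which counts as about the same. On the finished ring, the ester arm on C3 and the acetyl group on C8 stand on neighbouring carbons. The charges are IAO charges. The labelled atoms are, as drawn, C3, N4 and S1 of the chain and C7 and C8 of the alkyne; C3-C8 and S1-C7 form at them, and C3-N4 and C8-C7, triple bonds in the reactants, become ring bonds. The labelled atoms bear about as much charge, whatever its sign, at the transition state as at the reactant end of the path. In every 100 steps computed alike whose labelled atoms bear about as much charge, signs aside, at the transition state, acetonitrile in the conductor-like model lowers the barrier in 51, raises it in 16 and leaves it about the same in 33: this step belongs to the 16 with the higher barrier; in SMD acetonitrile raises this step's barrier.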